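A: The forecaster thought of a carbene on seeing the two structures. We start from `[H]/N=C/[O:3][CH:6]1C[CH2:8]1` and end at `[H]/N=C/[O+:3]=[C-:6]C[CH3:8]`, where C6 has only two neighbours left, O3 and a methylene carbon.

B: What has to happen to get there, read from the drawings alone?

A: H6 leaves C6, so C6-H6 breaks. It lands on C8, so C8-H6 forms. The ring bond C6-C8 breaks, and the three-membered carbon ring is gone. The reacting atoms C6, H6 and C8 form a ring of three atoms at the saddle point.

B: How did the forecaster reason from there?

A: The forecaster pictured the step as the reverse of a carbene inserting into a carbon-hydrogen bond within one molecule. It reasoned that the insertion direction would cost next to nothing, so that the reverse should cost about as much as the product lies above the reactant. The forecaster held that opening the ring and lone-pair donation from O3 would offset some of that price. The forecaster argued that trading two bonds for one new bond and a lone pair on carbon should still be expensive, and it expected a barrier to suit.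

B: And the look of the transition state?

A: The forecaster expected a late one, close to the carbene. It expected H6 to sit already near C8, and it expected the distance from H6 to C6 to be well stretched.

B: Then the geometry comes next. Where does H6 sit?

A: The calculation gives 1.35 Å for C8-H6 and 1.32 Å for C6-H6 and 1.90 Å for C6-C8 at the transition state. For reference, it gives C6-H6 measuring 1.10 Å at the reactant end of the path and C6-C8 measuring 1.51 Å.

B: Lengths are one gauge. What do the bond orders say?

A: A word on definitions: charges are IAO charges and bond orders are Wiberg bond orders in the IAO basis, at B3LYP-D3(BJ)/def2-SVP. By that gauge, the three forming and breaking bonds have made 44% of their change in bond order on average at the transition state. Also, the bond order of C6-H6 at the transition state, 0.52, and that of C6-C8, 0.55, are about the same.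

B: Does anything interrupt the path, or is it one sweep?

A: In the calculation, the path has a single stage.

B: Does O3 take part at the saddle point?

A: The calculation finds a bond order of 1.06 for O3-C6 at the transition state. On the carbon beside it, the calculation finds a charge of 0.07 e on C6 at the reactant end of the path and then a charge of -0.08 e on C6 at the transition state.

B: Now the energies. Under which convention?

A: This one: what follows is electronic energy at ωB97M-V/def2-TZVP on geometries from B3LYP-D3(BJ)/def2-SVP in the gas phase wherever nothing else is named, with each barrier counted from the minimum at the reactant end of the path. The climb comes out as a barrier of 58.6 kcal/mol in electronic energy above the minimum at the reactant end of the path at ωB97M-V/def2-TZVP//B3LYP-D3(BJ)/def2-SVP in the gas phase.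

B: And the carbene end of the path?

A: The calculation gives a reaction energy of 34.2 kcal/mol in electronic energy between the minima at the two ends of the path at ωB97M-V/def2-TZVP//B3LYP-D3(BJ)/def2-SVP in the gas phase. At this level the barrier lies well above the reaction energy, so the insertion direction costs more than the forecaster's guess of next to nothing.

B: Does the choice of functional matter for the climb?

A: The calculation was repeated with other functionals, and on this one geometry the barrier in electronic energy above the minimum at the reactant end of the path in the gas phase comes to 59.2 kcal/mol at B3LYP-D3(BJ)/def2-SVP, 60.6 kcal/mol at M06-2X/def2-TZVP and 58.6 kcal/mol at ωB97M-V/def2-TZVP.

B: Then the guesses, one at a time. The energy?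

A: On the height, the blind forecast of 65.0 kcal/mol for the barrier in electronic energy above the minimum at the reactant end of the path at ωB97M-V/def2-TZVP//B3LYP-D3(BJ)/def2-SVP in the gas phase came out 6.4 kcal/mol too high.

B: The character of the saddle point?

A: On that, the blind forecast that the transition state would be late does not hold: this is a central transition state.

B: The new bond to H6?

A: There, the blind forecast of 1.25 Å for C8-H6 at the transition state came out 0.10 Å too short, which counts as a hit.

B: And the old one?

A: Finally, the forecast of 1.45 Å for C6-H6 came out 0.13 Å too long, which counts as a hit.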